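I start with the tert-butyl reactant, `CC(C)(C)[C:5]([N:7](C)[SiH3:2])=[O:1]`. N7 carries a methyl group and a silyl group, whose silicon is Si2. C5 carries N7, a double bond to O1, and the tert-butyl group. The other member, `C[N:7]([SiH3:2])[CH:5]=[O:1]`, has hydrogen on C5 in its place. Nothing else differs. The step as drawn is `CC(C)(C)[C:5]([N:7](C)[SiH3:2])=[O:1]>>CC(C)(C)/[C:5](=[N:7]\C)[O:1][SiH3:2]`. I read it plainly: the silyl group moves from N7 to O1. Si2-O1 forms and Si2-N7 breaks. N7-C5 rises to a double bond and C5-O1 drops to a single bond. The varied group sits on C5, the atom between N7 and O1. It is part of neither Si2-O1 nor Si2-N7.

What would that group do? The forecaster reasoned that the tert-butyl group would press against a substituent on N7 in the reactant. It reasoned that the N7-C5-O1 angle would close at the transition state and ease that contact. The forecaster argued that the alkyl group would also release electrons toward C5 there. It expected neither effect in the hydrogen member. The forecaster concluded that the tert-butyl member would have the lower barrier, and it guessed the gap between the two.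

Barriers are counted from the reactant at its lowest located minimum; unless something else is named they are given in electronic energy, in the gas phase, at ωB97M-V/def2-TZVP//B3LYP-D3(BJ)/def2-SVP. The blind forecast that the tert-butyl member would have the lower barrier holds: the barrier in electronic energy above the reactant at its lowest located minimum at ωB97M-V/def2-TZVP//B3LYP-D3(BJ)/def2-SVP in the gas phase for the tert-butyl member, 8.9 kcal/mol, is lower than that for the hydrogen member, 13.9 kcal/mol. On the size of the gap, the blind forecast of 2.5 kcal/mol for the gap by which the tert-butyl member would lie below the other, both barriers taken in electronic energy above the reactant at its lowest located minimum at ωB97M-V/def2-TZVP//B3LYP-D3(BJ)/def2-SVP in the gas phase, came out 2.5 kcal/mol too small. With tert-butyl in place of hydrogen on C5, the barrier in electronic energy above the reactant at its lowest located minimum at ωB97M-V/def2-TZVP//B3LYP-D3(BJ)/def2-SVP in the gas phase of the tert-butyl member lies 5.0 kcal/mol below that of the hydrogen member.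

I go to the transition states now. The bonds to ask about are Si2-O1, where silicon arrives, and then Si2-N7, where it leaves. By bond order is meant the Wiberg bond order in the IAO basis, at B3LYP-D3(BJ)/def2-SVP. I place each saddle point on its path: the transition state is central in both members. I compare the two bonds member by member. The two members are about the same in the mean share of their change in bond order that the two forming and breaking bonds have made, the share of its change in bond order that Si2-O1 has made, the share of its change in bond order that Si2-N7 has made and the synchronicity, all at the transition state.

Where does each step end? I set product against reactant in both members. The reaction energy in electronic energy between the separate, relaxed molecules of the two sides at ωB97M-V/def2-TZVP//B3LYP-D3(BJ)/def2-SVP in the gas phase for the tert-butyl member, 4.1 kcal/mol, is higher than that for the hydrogen member, 2.6 kcal/mol.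

One last look at the two barriers. The barrier in electronic energy above the reactant at its lowest located minimum at B3LYP-D3(BJ)/def2-SVP in the gas phase for the tert-butyl member, 11.0 kcal/mol, is lower than that for the hydrogen member, 16.5 kcal/mol.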